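Take the two rings on the board, `COC(=O)O[C:8]1=[CH:4][C@H:1](C)[S:9](=O)(=O)[CH2:7]1` and `CC(=O)OC[C:8]1=[CH:4][C@H:1](C)[S:9](=O)(=O)[CH2:7]1`. Each is a five-membered ring with one sulfur atom carrying two oxygens. What do you read off next to the sulfur? C1 carries a methyl group and C7 is a methylene. Two bonds break, C1-S9 and C7-S9, and sulfur dioxide leaves. Meanwhile C1-C4 rises to a double bond, C8-C7 rises to a double bond and C4-C8 drops to a single bond. Where is the change? It stands on C8, an atom of that shifting frame and a neighbour of C7. In the methoxycarbonyloxy member an oxygen is attached directly to C8, and in the acetoxymethyl member a methylene carbon is.

What would you predict from that alone? A forecaster worked from these structures. The forecaster reasoned that sulfur dioxide would depart carrying electron density. It expected the carbon framework to become electron-poor in the transition state. The forecaster argued that the oxygen on C8 would push electron density toward C7. The methylene of the acetoxymethyl group was thought to offer only weak help. The forecaster expected the methoxycarbonyloxy member to have the lower barrier by a small margin.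

Unless something else is named, an energy here is an electronic energy at ωB97M-V/def2-TZVP on geometries from B3LYP-D3(BJ)/def2-SVP in the gas phase, and a barrier is counted from the reactant at its lowest located minimum. On the direction of the effect, the blind forecast that the methoxycarbonyloxy member would have the lower barrier does not hold: the barrier in electronic energy above the reactant at its lowest located minimum at ωB97M-V/def2-TZVP//B3LYP-D3(BJ)/def2-SVP in the gas phase for the acetoxymethyl member, 30.7 kcal/mol, is lower than that for the methoxycarbonyloxy member, 31.9 kcal/mol. The blind forecast of 1.5 kcal/mol for the gap by which the methoxycarbonyloxy member would lie below the other, both barriers taken in electronic energy above the reactant at its lowest located minimum at ωB97M-V/def2-TZVP//B3LYP-D3(BJ)/def2-SVP in the gas phase, came out 2.7 kcal/mol too large. From one member to the other, the barrier in electronic energy above the reactant at its lowest located minimum at ωB97M-V/def2-TZVP//B3LYP-D3(BJ)/def2-SVP in the gas phase of the methoxycarbonyloxy member lies 1.2 kcal/mol above that of the acetoxymethyl member.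

Now open up the transition states. Which bond do you ask about at the outset? Take C7-S9, whose carbon is bonded to C8. C7-S9 at the transition state of the acetoxymethyl member, 2.22 Å, is longer than that bond at the transition state of the methoxycarbonyloxy member, 2.16 Å. Then turn to the other breaking bond, on the far side of the sulfur. C1-S9 at the transition state of the methoxycarbonyloxy member, 2.45 Å, is longer than that bond at the transition state of the acetoxymethyl member, 2.40 Å. And how do the two distances stand within each member? C7-S9 at the transition state of the methoxycarbonyloxy member, 2.16 Å, is shorter than C1-S9, 2.45 Å, while C1-S9 at the transition state of the acetoxymethyl member, 2.40 Å, is longer than C7-S9, 2.22 Å.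

How far have the breaking bonds come, and how evenly? Bond orders are Wiberg bond orders in the IAO basis, at B3LYP-D3(BJ)/def2-SVP. The two members are about the same in the mean share of their change in bond order that the two breaking bonds have made and the synchronicity, all at the transition state. Where on the path does the saddle point stand? The transition state is central in both members.

Where does the step end? On the product side you have the open diene and sulfur dioxide as separate molecules. The reaction energy in electronic energy between the separate, relaxed molecules of the two sides at ωB97M-V/def2-TZVP//B3LYP-D3(BJ)/def2-SVP in the gas phase for the acetoxymethyl member, 17.7 kcal/mol, is higher than that for the methoxycarbonyloxy member, 15.9 kcal/mol.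

To finish, set one other pair of barriers beside those you met above: the barrier in electronic energy above the reactant at its lowest located minimum at B3LYP-D3(BJ)/def2-SVP in the gas phase for the acetoxymethyl member, 16.2 kcal/mol, is lower than that for the methoxycarbonyloxy member, 19.2 kcal/mol.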